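The first thought on seeing `c1c2cc(C(N[C@@H]3C4CCN(C3)CC4)=O)cn2cc[c:2]1[Cl:6].c1cc[n-:8]c1>>c1(C(=O)N[C@H]2CN3CCC2CC3)cn2cc[c:2](cc2c1)-[n:8]1cccc1.[Cl-:6]` concerned the chlorine-bearing ring. The drawing shows an attack by an anion on a halogen-bearing aromatic carbon. The forecaster reasoned, mistakenly, that attack at C2 would push negative charge onto the two neighbouring ring carbons and onto the bridgehead nitrogen (resonance puts it on only one of those neighbours and on carbons of the five-membered ring, not on the nitrogen). That nitrogen was thought to donate its lone pair into the ring system, so the ring should be electron-rich. The forecaster judged that this ring would offer little of the stabilisation that a nitro or cyano group would give. It reasoned that the carboxamide group on the five-membered ring would help only weakly and indirectly. The forecaster expected no true anionic addition intermediate, and it pictured a single concerted displacement. The transition state should look like an addition adduct, with the ring carbon partly pyramidalised. Pyrrolide was thought to be a delocalised and rather weak nitrogen nucleophile, so the transition state should come late. The forecaster expected C2-N8 to be clearly formed but longer than its final length, and it expected C2-Cl6 to be stretched beyond its starting length. For the energy, the forecaster assumed that the pyrrolide would begin bound to the amide hydrogen or near the cage amine region, which it mistakenly took to be charged, though that amine is neutral. That binding would have to be given up as the anion moved to the distant C2. The forecaster argued that this loss would add to the intrinsic cost of disrupting the delocalised system of an electron-rich ring.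

The neural network potential OrbMol v2 supplied energies and geometries. Gas-phase electronic energy is meant, counted from the complex of both partners, where nothing else is named. The calculation arrives at a 20.1 kcal/mol barrier. The blind guess of 33.0 kcal/mol for the barrier ended up 12.9 kcal/mol too high. The step as a whole carries a reaction energy of -35.1 kcal/mol between the two end minima, the products staying together as one complex. The path was traced from one starting conformer.

The saddle point itself comes next. The charges and the Wiberg bond orders are from GFN2-xTB. The pyrrolide has given up charge at the transition state, and the substrate has taken up charge at the transition state. The two bonds that change appear as C2-N8 with a bond order of 0.35 at the transition state and C2-Cl6 with a bond order of 0.91.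

Now the geometry, beginning with the new bond to nitrogen. The optimised structures give C2-N8 measuring 1.41 Å in the path's last minimum. Beside it stands a C2-N8 distance of 2.00 Å in the transition state. The forecast of 1.80 Å for C2-N8 came out 0.20 Å too short. The bond to chlorine shows C2-Cl6 at 1.74 Å in the path's first minimum. Next to that comes a C2-Cl6 distance of 1.78 Å in the transition state. The forecast of 2.20 Å for C2-Cl6 lay 0.42 Å too long. The potential approximates ωB97M-V in def2-TZVPD. To match DFT on similar steps, the energy of the saddle point was lowered by three tenths of a kcal/mol.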